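Faced with `c1(ccc(-c2c(/N=N/c3cccnc3)[c:2]([nH]n2)[O-:6])cc1)F.C[CH2:4][Br:7]>>N(=N\c1c(n[nH][c:2]1[O:6][CH2:4]C)-c1ccc(F)cc1)/c1cnccc1.[Br-:7]`, the forecaster pictured O6 attacking C4 from the side opposite Br7.

The drawing shows an SN2 attack on an alkyl halide by an aryloxide.

I read the drawing myself now. The substrate is an anion, and O6 carries the negative charge. O6 sits on C2 of a five-membered ring with two nitrogens. The neighbouring ring carbon bears the azo group, which links the ring to a pyridine ring. A fluorophenyl group sits on the next ring carbon. The bromoethane brings C4, a methylene carbon bonded to Br7 and to a methyl group. Two bonds change as drawn: O6-C4 forms and C4-Br7 breaks. The product is an ethyl ether on C2, and the bromine departs as bromide.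

The forecaster reasoned that the charge on O6 would spread through the ring and the azo group into the pyridine ring. It reasoned that this would make the anion a weak donor, so the electronic climb should stay positive. The forecaster judged that the methyl group on C4 would add a penalty. The forecaster argued that joining two molecules into one ordered saddle point would cost free energy on top. The forecaster concluded that the barrier should combine these costs.

The forecaster reasoned that bromide would be a good leaving group. The forecaster reasoned that a stabilized nucleophile would push the transition state later than a hard alkoxide would. The forecaster expected C4-Br7 to be stretched at the saddle point and O6-C4 to remain long beside the product ether.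

Now I open the calculation.

The source of both geometries and energies is OrbMol v2, a neural network potential.

The zero is the isolated molecules, with gas-phase free energy (298 K and 1 atm, low modes treated after Grimme), where nothing else is named.

How high is the climb? I get a barrier that comes to 22.8 kcal/mol. The path was traced from one initial conformer.

The blind guess of 17.0 kcal/mol for the barrier ended up 5.8 kcal/mol too low.

I commit to that and move to the step as a whole, which has a reaction energy of 14.3 kcal/mol between the isolated, relaxed molecules of both sides.

Next I want the saddle point in numbers.

GFN2-xTB provided charges and Wiberg bond orders.

I read an O6-C4 bond order of 0.30 at the saddle, a C4-Br7 bond order of 0.53 and an O6-C2 bond order of 1.42.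

I also note O6-C4-Br7 at 165° at the transition state.

Now O6-C4. The computation finds O6-C4 at 2.03 Å in the transition structure.

The forecast of 2.00 Å for O6-C4 came out 0.03 Å too short.

The ether has O6-C4 measuring 1.45 Å in the path's last minimum.

What about C4-Br7? I read C4-Br7 at 1.98 Å at the start of the path. Next comes C4-Br7 at 2.45 Å at the saddle point.

The forecast of 2.33 Å for C4-Br7 was 0.12 Å too short. The potential approximates ωB97M-V with def2-TZVPD. In a polar solvent, which stabilises the halide ion, such an alkylation as a rule runs downhill; the uphill reaction energy holds for the gas phase.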